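I start at the reactant end of the path, with `[CH2:2]=[C:5](CC(=O)OC)[C:9](=[N+:6]=[N-:8])C(=O)OC` in front of me. I read it atom by atom. C2 is a terminal methylene carbon. It is doubly bonded to C5. C5 also carries a side chain that ends in an ester group. C5 is joined to C9 by a single bond. C9 carries a second ester group and is doubly bonded to N6. N6 is doubly bonded to N8. N6 has a formal positive charge and N8 a formal negative one. That settles the reactant. Now I write the step down with its labels: `COC(=O)C[C:5](=[CH2:2])[C:9](C(=O)OC)=[N+:6]=[N-:8]>>COC(=O)C[C:5]1=[C:9](C(=O)OC)[N:6]=[N:8][CH2:2]1`. As drawn, from left to right, this step is a 1,5-electrocyclisation of a vinyldiazo compound to a 3H-pyrazole.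

Next comes the bookkeeping. I walk the chain: C2, C5, C9, N6, N8. C2 and N8 are its two ends. C2-N8 is the new bond, and it closes the ring. C5-C9 rises to a double bond. C2-C5 drops to a single bond, and so does C9-N6. N6-N8 is drawn double on both sides of the arrow. The product has a five-membered ring. I count one bond that forms and none that breaks.

That is all the drawing tells me. The rest is open, and I go along the path from the reactant end. I fix my terms now. The level is B3LYP-D3(BJ)/def2-SVP in the gas phase and the energies are given in electronic energy, unless something else is named; a barrier is counted from the minimum at the reactant end of the path. By bond order is meant the Wiberg bond order in the IAO basis, by charge the IAO charge.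

The atoms to watch are C2 and N8. In the calculation, 3% into the stretch of the path in which the bonds change, the electronic energy at B3LYP-D3(BJ)/def2-SVP in the gas phase stands at 15.3 kcal/mol above the minimum at the reactant end of the path; C2-N8 is 2.56 Å long (bond order 0.11).

How high is the top of the path? The calculation gives a barrier of 27.4 kcal/mol in electronic energy above the minimum at the reactant end of the path at B3LYP-D3(BJ)/def2-SVP in the gas phase. Beside it stands a barrier of 28.5 kcal/mol in electronic energy above the minimum at the reactant end of the path at ωB97M-V/def2-TZVP//B3LYP-D3(BJ)/def2-SVP in the gas phase.

Where does the transition state lie? The transition state comes at 45% of the stretch of the path in which the bonds change. Judged by how far the bond changes have come, the transition state is central.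

In how many stages do the bonds change? Along the path the bonds change in one stage.

I go on along the path, to C2 and N8 again. On the computed path, 96% into the stretch of the path in which the bonds change, the electronic energy at B3LYP-D3(BJ)/def2-SVP in the gas phase stands at 3.7 kcal/mol above the minimum at the reactant end of the path; C2-N8 is 1.60 Å long (bond order 0.95).

At 96% of that stretch the path is not yet at its end: the energy there lies 6.1 kcal/mol above the minimum at the product end of the path. The calculation finds a reaction energy in electronic energy between the minima at the two ends of the path at B3LYP-D3(BJ)/def2-SVP in the gas phase that comes to -2.4 kcal/mol.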